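For the step `[CH:7]#[N+:4][CH2-:8].COC(=O)[C:6](OC(C)=O)=[CH2:5]>>COC(=O)[C@@:6]1(OC(C)=O)[CH:7]=[N:4][CH2:8][CH2:5]1`, what is each molecule, and which bonds between labelled atoms are new or gone?

In `COC(=O)[C:6](OC(C)=O)=[CH2:5]`, C6 carries an acetoxy group and a methyl ester group, and its double bond runs to C5, a terminal methylene carbon. In `[CH:7]#[N+:4][CH2-:8]`, C7 has one hydrogen and a triple bond to N4, which bears a formal positive charge; N4 is singly bonded to C8, a methylene carbon with a formal negative charge.

As drawn, from left to right, this step is a 1,3-dipolar cycloaddition of a nitrile ylide to an alkene.

The product side holds one neutral molecule, `COC(=O)[C@@:6]1(OC(C)=O)[CH:7]=[N:4][CH2:8][CH2:5]1`, a five-membered ring of C6, C7, N4, C8 and C5 with nitrogen as its one heteroatom. Two bonds form: C7-C6 joins the carbon of the former triple bond to the carbon bearing the acetoxy group, and C8-C5 joins the two methylene carbons. The alkene bond C6-C5 drops to a single bond. The carbon-nitrogen triple bond appears as a carbon-nitrogen double bond in the ring. No connection between atoms is gone. The formal charges of the ylide are absent from the product. C6 bears four different substituents, its ester and acetoxy groups and two ring carbons, and is drawn with one defined configuration.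

Each reaction energy is taken between the separate, relaxed molecules of the two sides; one set of geometries, optimised at B3LYP-D3(BJ)/def2-SVP, serves both levels; electronic energies in the gas phase are used throughout.

For this step the calculation gives a reaction energy of -63.2 kcal/mol at B3LYP/def2-SVP and of -70.1 kcal/mol at B3LYP-D3(BJ)/def2-SVP; that is a shift of -6.9 kcal/mol.

In this class, with 262 steps counted, the same change of level shifts the reaction energy by -7.4 kcal/mol in the median, by -9.0 kcal/mol to -6.1 kcal/mol in eight of ten; among those counted, this step lies inside that span.

For a further step of this class, the reaction energy at B3LYP-D3(BJ)/def2-SVP is estimated as the one at B3LYP/def2-SVP less 7.4 kcal/mol, usually to within 1.6 kcal/mol (how far that span reaches from its median); that margin is on the change of level alone.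

On this step: -63.2 kcal/mol less 7.4 kcal/mol gives -70.6 kcal/mol, where B3LYP-D3(BJ)/def2-SVP gives -70.1 kcal/mol; the difference, 0.5 kcal/mol, is inside the margin.

How often such an estimate holds was counted on some computed cases of the class; for further cases it may hold less often.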